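`CC[N:5]=[N+:9]=[N-:7].COC(=O)OC[C:6]#[CH:4]>>CC[n:5]1[n:9][n:7][c:6](COC(=O)OC)[cH:4]1`

`CC[N:5]=[N+:9]=[N-:7].FC(F)(F)OC[C:6]#[CH:4]>>CC[n:5]1[n:9][n:7][c:6](COC(F)(F)F)[cH:4]1`

One class holds both reactions shown: taken from left to right as drawn, either one is a 1,3-dipolar cycloaddition of an azide to an alkyne.

One group differs between the two reactions: the methoxycarbonyloxy group of the methoxycarbonyloxy member stands in the place of the trifluoromethoxy group of the trifluoromethoxy member. On the left-hand side of each reaction stand two separate molecules: ethyl azide, with the chain N5, N9, N7 and the ethyl group on N5, and a terminal alkyne, with the triple bond between C4 and C6, a hydrogen on C4 and a methylene carbon on C6. On the right-hand side stands one molecule, a triazole whose ring of five atoms runs N5, N9, N7, C6, C4. The right-hand side has two bonds that the left-hand side lacks: N5-C4 and N7-C6, which close the ring. The triple bond is gone, and C4 and C6 stay joined as ring neighbours. The formal positive charge on N9 and the formal negative charge on N7 are gone as well. No pair of atoms bonded on the left-hand side is parted on the right-hand side. The changed group is bonded through its oxygen to the methylene carbon on C6. On both sides it lies next to C6, an atom whose bonds change, with that methylene carbon between them.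

Structures are not part of the comparison: reactants and products are those optimised at B3LYP-D3(BJ)/def2-SVP for both levels; gas phase and electronic energy are common to the four reaction energies; one definition serves both members: right-hand side less left-hand side, taken between the separate, relaxed molecules of the two sides; two reaction energies within 1.0 kcal/mol of each other are too close to call; otherwise the more negative one is named as the lower.

Taken at M06-2X/def2-TZVP, the reaction energy is -76.4 kcal/mol in the methoxycarbonyloxy member's case and -75.3 kcal/mol in the trifluoromethoxy member's, so that the methoxycarbonyloxy member lies 1.1 kcal/mol lower.

At ωB97M-V/def2-TZVP the reaction energy of the methoxycarbonyloxy member is -79.7 kcal/mol and that of the trifluoromethoxy member -78.7 kcal/mol; neither is named as the lower, since 1.0 kcal/mol is too close to call.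

On paper, the trifluoromethoxy member's reaction forwards and the methoxycarbonyloxy member's backwards add up to an exchange, whose energy is the trifluoromethoxy member's reaction energy less the methoxycarbonyloxy member's.

The shifts from M06-2X/def2-TZVP to ωB97M-V/def2-TZVP are -3.3 kcal/mol (the methoxycarbonyloxy member) and -3.4 kcal/mol (the trifluoromethoxy member); that takes the difference from +1.1 kcal/mol to +1.0 kcal/mol: a change of 0.1 kcal/mol.

For 420 pairs from 327 reactions of the class, the median shift of a reaction energy is 3.4 kcal/mol in size, the median change of a difference 0.2 kcal/mol; eight in ten differences change by 0.4 kcal/mol or less; 291 pairs can be ranked at M06-2X/def2-TZVP, and at ωB97M-V/def2-TZVP the ranking is unchanged in 268, reversed in none and lost, as too close, in 23; that count includes this pair.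

If a further pair from the class is to be judged, take the difference at ωB97M-V/def2-TZVP to be its value at M06-2X/def2-TZVP: within 0.4 kcal/mol of that value eight times out of ten; of the 291 ranked pairs the ranking survives in 268; for a single reaction energy the median shift is 3.4 kcal/mol, two times the difference's 0.2 kcal/mol or more; what is measured is the change of level, not the error of either level.

This pair: a change of 0.1 kcal/mol in the difference, within the 0.4 kcal/mol that covers eight pairs in ten; the ranking that can be given at M06-2X/def2-TZVP, with the methoxycarbonyloxy member lower, is too close to call at ωB97M-V/def2-TZVP.

How often such an estimate holds was counted on some computed cases of the class; for further cases it may hold less often.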